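`C[C:9]([O:6][CH2:5][C:1](c1cccnc1)=[CH2:4])=[S:7]`

The ring of atoms in which the bonds change is made up of S7, C9, O6, C5, C1 and C4, six atoms in all, and the reaction as drawn reads: `C[C:9]([O:6][CH2:5][C:1](c1cccnc1)=[CH2:4])=[S:7]>>C[C:9](=[O:6])[S:7][CH2:4][C:1](c1cccnc1)=[CH2:5]`. The step drawn here, read from left to right, is a [3,3] rearrangement of an O-allylic thiono compound to the S-allylic thiolo compound, drawn as one step. The molecule on the left is an ester of thionoacetic acid. Its central carbon, C9, is double-bonded to the sulfur S7 and reaches the allylic part of the molecule through the oxygen O6. That allylic part starts at the methylene carbon C5, passes through C1 and ends at C4, a methylene end joined to C1 by a double bond. The molecule on the right is an isomer, a thiolo ester of acetic acid, in which O6 is the carbonyl oxygen on C9 and the sulfur S7 links C9 to the allylic part. The new bond on the product side is S7-C4, between the sulfur and the methylene carbon at the far end of the allylic part. The bond that is gone is O6-C5, between the oxygen and the other methylene carbon. C9-O6 rises to a double bond, and S7-C9 drops to a single bond. C5-C1 rises to a double bond, and C1-C4 drops to a single bond, which leaves C5 as the methylene end on the product side. C1 carries a pyridine ring, joined through a ring carbon two bonds away from the nitrogen. C9 carries a methyl group. Throughout this class one molecule becomes another; the geometries, the harmonic frequencies and the energies all come from one level, B3LYP-D3(BJ)/def2-SVP in the gas phase; each reaction energy is the difference between the reactant and the product, each at its lowest located minimum: what the product side has, less what the reactant side has; 298.15 K, every species an ideal gas at 1 atm. A correction of -1.1 kcal/mol leads from this step's reaction energy of -13.3 kcal/mol in electronic energy to -14.4 kcal/mol in free energy. The entropy term alone comes to -0.3 kcal/mol: as many molecules leave as entered, and what changes is mostly vibration; beside the entropy term stands -0.8 kcal/mol of zero-point energy and thermal enthalpy. Class aside, over 14,077 computed steps in which one molecule becomes another, none larger than 26 non-hydrogen atoms, the middle one of the corrections is 0.0 kcal/mol; four in five stay between -1.7 kcal/mol and +2.8 kcal/mol; for any such step of a class not counted here the electronic reaction energy stands as the estimate; margin 2.8 kcal/mol. Among 344 counted steps of this class the median correction is -1.0 kcal/mol; -1.8 kcal/mol to -0.2 kcal/mol holds four in five; this step's own correction lies inside that range. For a further step of the class: take 1.0 kcal/mol off its electronic reaction energy to obtain the one in free energy; margin 0.8 kcal/mol, that range's farthest reach from its median; both margins are on the correction between the two kinds of energy, neither on the level's own error. Here the rule by the count of molecules leaves -13.3 kcal/mol as it stands, and the calculation gives -14.4 kcal/mol: a gap of 1.1 kcal/mol, inside that rule's margin of 2.8 kcal/mol. Worked with the class's median, -13.3 kcal/mol less 1.0 kcal/mol comes to -14.3 kcal/mol, 0.1 kcal/mol from the computed -14.4 kcal/mol, inside the class's margin of 0.8 kcal/mol; the nearer estimate is the class's.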